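What lay open to the forecaster in this case was the drawing of the step, the list of bonds that change, the level and the medium; what stayed closed to it was every number of the calculation. The step as drawn is `C[C:3]1=[C:8](c2ccccc2)[CH2:9]C[CH2:1]1>>C[C:3]1=[CH:1]C[CH:9]=[C:8]1c1ccccc1.[H][H]`. The step drawn here, read from left to right, is a loss of dihydrogen from a five-membered ring (a 1,4-elimination across the ring).

The drawing can be read directly. C3 carries the methyl group and C8 the phenyl group, and the ring double bond joins these two carbons. C1 is bonded to C3 and C9 to C8, and each of these carbons holds a hydrogen that leaves: H1 on C1, H9 on C9. Two bonds break, C1-H1 and H9-C9, and one forms, H9-H1. In the ring, C9-C8 rises to a double bond, C3-C1 rises to a double bond, and C8-C3 drops to a single bond.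

From this much, the forecaster pictured the two hydrogens leaving together in one concerted event. The forecaster reasoned that the step traded two strong carbon-hydrogen bonds for one hydrogen-hydrogen bond and a second conjugated pi bond, and it judged the step strongly uphill. The forecaster concluded that the barrier would exceed those of typical pericyclic rearrangements. The forecaster argued that the hydrogen-hydrogen bond would have to be nearly complete before much carbon-hydrogen bond energy was recovered. A late transition state was therefore expected, with C1-H1 clearly stretched and H9-H1 close to its value in the free molecule. The forecaster judged that conjugation with the phenyl group would lower the barrier a little.

The calculation can now be followed in order, beginning with the structure at the top of the path. The saddle point of this step has a single imaginary frequency of 1370i cm-1, and the path has a single stage. Of the stretching of the three forming and breaking bonds in the imaginary mode, H9-H1 makes up 39%; of the stretching of the three forming and breaking bonds in the imaginary mode, H9-C9 makes up 30%; of the stretching of the three forming and breaking bonds in the imaginary mode, C1-H1 makes up 31%.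

The lengths come next, and the natural place to begin is the minimum on the reactant side. The optimised reactant has C1-H1 measuring 1.11 Å at the reactant end of the path, beside H9-C9 measuring 1.11 Å. The saddle point has C1-H1 measuring 1.59 Å at the transition state. The forecast of 1.50 Å for C1-H1 turned out 0.09 Å too short, which counts as a hit. At C9 the same structure has H9-C9 measuring 1.57 Å, and H9-C9 at the transition state, 1.57 Å, and C1-H1, 1.59 Å, are about the same. The new bond between the two hydrogens is the remaining distance, with H9-H1 measuring 0.99 Å at the transition state. The forecast of 0.98 Å for H9-H1 turned out 0.01 Å too short, which counts as a hit. The path ends with H9-H1 measuring 0.76 Å at the product end of the path.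

How much energy does all this take? Unless the sentence names something else, read every energy as electronic energy at ωB97M-V/def2-TZVP on geometries from B3LYP-D3(BJ)/def2-SVP in the gas phase and every barrier as measured from the minimum at the reactant end of the path. The step as a whole carries a 31.8 kcal/mol reaction energy at ωB97M-V/def2-TZVP//B3LYP-D3(BJ)/def2-SVP in the gas phase, in electronic energy, between the minima at the two ends of the path. For a polar continuum, the barrier, counted from the reactant at its lowest located minimum, moves by 0.2 kcal/mol on the way from the gas phase into the SMD (solvation model based on density) continuum model of acetonitrile, at B3LYP-D3(BJ)/def2-SVP, in electronic energy: the two values count as about the same. Now the height of the saddle point itself. Keeping the structures of the saddle point and of the minima on both sides as B3LYP-D3(BJ)/def2-SVP gave them, the barrier in electronic energy above the minimum at the reactant end of the path in the gas phase is 60.9 kcal/mol at B3LYP-D3(BJ)/def2-SVP, 65.8 kcal/mol at B3LYP/6-31G(d), 61.1 kcal/mol at PBE0-D3(BJ)/def2-TZVP, 66.5 kcal/mol at ωB97X-D/def2-SVP and 64.6 kcal/mol at ωB97M-V/def2-TZVP. The blind forecast of 72.0 kcal/mol for the barrier in electronic energy above the minimum at the reactant end of the path at ωB97M-V/def2-TZVP//B3LYP-D3(BJ)/def2-SVP in the gas phase turned out 7.4 kcal/mol too high.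

There remains the look of the transition state, and with it the electrons. By bond order is meant the Wiberg bond order in the IAO basis, by charge the IAO charge, at B3LYP-D3(BJ)/def2-SVP. The two hydrogens that leave begin with H9 with a charge of 0.12 e at the reactant end of the path and H1 with a charge of 0.12 e. The saddle point has H9 with a charge of 0.00 e at the transition state and H1 with a charge of 0.01 e. The carbons that bear them begin with C9 with a charge of -0.24 e at the reactant end of the path and C1 with a charge of -0.24 e, and the saddle point has C9 with a charge of -0.16 e at the transition state and C1 with a charge of -0.16 e.

Within the ring, the same structure has a C9-C8 bond order of 1.34, a C3-C1 bond order of 1.38 and a C8-C3 bond order of 1.40. For the three forming and breaking bonds, the calculation has an H9-H1 bond order of 0.49, an H9-C9 bond order of 0.40 and a C1-H1 bond order of 0.39, and the bond order of H9-C9 at the transition state, 0.40, and that of C1-H1, 0.39, are about the same. How far has each of them come? H9-H1 has covered 49% of the way to its product bond order at the transition state. H9-C9 has covered 57% of the way to its product bond order, and C1-H1 has covered 59% of the way to its product bond order. Along the path C1-H1 and H9-C9 change together, and at the transition state, C1-H1 and H9-C9 are about equally far along. The structure has a synchronicity of 0.94 at the transition state. On average the three forming and breaking bonds stand at 55% of their change in bond order at the transition state. The blind forecast that the transition state would be late does not hold: the transition state is central.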